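How high is the barrier to turning the phenol ring past the pyrrole ring? We go to the drawing: `c1[c:5]([c:10]([cH:4]cc1)-[c:6]1[cH:1]cc(C)[n:8]1C[CH2:3][C@@H]1C[C@@H](O)CC(=O)O1)[OH:7]`. The moving bond, C10-C6, joins the phenol carbon C10 to the pyrrole carbon C6. No bond forms or breaks: this is a rotation about the bond that joins two aromatic rings, by way of the flat form. We also note a methyl group on the pyrrole ring and, on N8, a chain that leads to a lactone ring bearing a hydroxy group. The source of both energies and geometries is a neural network potential named OrbMol v2.

The forecaster looked at the drawing and saw one crowded side on each ring. This passage seemed to pair large against small, O7 against H1 and H4 against the methylene group, and the forecaster judged it the easier route, since the alternative pushed the hydroxyl straight into the chain. The outward splay of the pyrrole ring appeared to widen these contacts and keep the strain moderate. H4 pressing on the methylene hydrogens looked like the main cost, partly relieved by rotating the chain and bending the bond, while O7 against H1 looked mild, with the hydroxyl hydrogen free to point away. The forecaster allowed conjugation to return a little energy at the top. The starting form was pictured as strongly twisted, with the crowding outweighing conjugation and the hydroxyl hydrogen leaning toward the pyrrole face or a chain oxygen, and the loss of that contact was added to the barrier.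

We now set that thinking against the calculation. Next to the axis, C5 bears a hydroxy group, C4 bears a hydrogen, N8 bears a methylene carbon and C1 bears a hydrogen. In the flat form C5 lines up with C1, and C4 with N8. The angle between the two ring planes moves from about 55° through 21° at the top to about 55°. For the twist at the start the forecast came to 62°, about 7° too wide. The torsion angle C5-C10-C6-N8 measures -154° at the top. Where C5 passes C1, the nearest approach is O7···H1 at 2.20 Å. Where C4 passes N8, the nearest approach is H4···H3 at 1.83 Å. The angle C4-C10-C6 goes from 120° at the outset to 124° at the top and to 121° at the finish. C10-C6 comes to 1.48 Å at the top, against 1.47 Å at the outset and 1.47 Å at the finish.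

Gas-phase electronic energy is meant, counted from the starting form, unless said otherwise. We find a climb of 9.8 kcal/mol in electronic energy to the saddle point. One starting conformer stands behind the barrier. For the barrier in electronic energy the guess stood at 7.5 kcal/mol, 2.3 kcal/mol too low. At the same saddle point we have 11.1 kcal/mol as the free energy of activation at 298 K (low modes treated after Grimme). The potential imitates ωB97M-V with def2-TZVPD. The end minus the start is 0.9 kcal/mol in electronic energy, too little to call one the lower. The free energy of the step at 298 K comes to 0.8 kcal/mol. Only this passage was computed, not the one that brings C5 past N8.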